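What does it cost to join the two molecules of this step into one ring? The step as drawn is `[CH:1]#[N+:7][S-:2].C1C[C:6](=[O:4])C1>>C1C[C:6]2(C1)[S:2][N:7]=[CH:1][O:4]2`.

As drawn, from left to right, this step is a 1,3-dipolar cycloaddition of a nitrile sulfide to a carbonyl group.

Partner A is `[CH:1]#[N+:7][S-:2]`, which bears C1, S2 and N7, and partner B is `[O:4]=[C:6]1CCC1`, which bears O4 and C6. S2 carries the formal negative charge, N7 carries the positive one, and C1 bears one hydrogen. C6 is the carbonyl carbon of a four-membered ring, with a methylene group on either side.

Which bonds have to change? C1-O4 forms and S2-C6 forms. C1-N7 is drawn triple in partner A and double in the product, and O4-C6 drops to a single bond. The product holds a five-membered ring that shares one carbon with the four-membered ring.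

Does the path pass through an intermediate on the way to that ring? Along the path the bonds change in one stage.

How long are the forming bonds at the saddle point? The optimised structure, with a single imaginary frequency of 413i cm-1, has 1.90 Å for C1-O4 and 2.66 Å for S2-C6 at the transition state. The path ends with a C1-O4 distance of 1.35 Å at the product end of the path and an S2-C6 distance of 1.87 Å.

How far has the bonding come at that saddle point? Bond orders are Wiberg bond orders in the IAO basis and charges are IAO charges, at B3LYP-D3(BJ)/def2-SVP. The structure has C1-O4 with a bond order of 0.35 at the transition state and S2-C6 with a bond order of 0.32. On average the two forming bonds stand at 33% of their change in bond order, with a synchronicity of 0.98 at the transition state. This is an early transition state.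

Does charge pass between the partners, and in which direction? Partner A has given up 0.05 e of charge at the transition state, and partner B has taken up 0.05 e of charge at the transition state.

How high is the climb, then? What follows is electronic energy at ωB97M-V/def2-TZVP on geometries from B3LYP-D3(BJ)/def2-SVP in the gas phase wherever nothing else is named, with each barrier counted from the complex of the two partners. For this step the calculation gives a barrier in electronic energy above the complex of the two partners at ωB97M-V/def2-TZVP//B3LYP-D3(BJ)/def2-SVP in the gas phase that comes to 15.9 kcal/mol.

What does it take to bend each partner into shape? The electronic distortion energy of partner B at B3LYP-D3(BJ)/def2-SVP in the gas phase, 7.2 kcal/mol, is smaller than that of partner A, 19.4 kcal/mol. The 19.4 kcal/mol of electronic energy to distort partner A, the 7.2 kcal/mol of electronic energy to distort partner B and the electronic interaction energy of -20.1 kcal/mol between them add up to the barrier of 6.5 kcal/mol in electronic energy above the separated molecules at B3LYP-D3(BJ)/def2-SVP in the gas phase.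

Where does the step end? The calculation arrives at a reaction energy of -32.5 kcal/mol in electronic energy between the minima at the two ends of the path at ωB97M-V/def2-TZVP//B3LYP-D3(BJ)/def2-SVP in the gas phase.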